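Bonds to settle in `COC/[CH:6]=[O+:7]/[BH3-:5]>>COC[CH2:6][O:7][BH2:5]`: H5-C6 has to be made and B5-H5 has to be broken. The step drawn here, read from left to right, is a hydride shift from boron to carbon in the Lewis adduct of a borane and a carbonyl compound.

The reactant is the adduct of borane with methoxyacetaldehyde. Reading along the chain from the methyl end, there is a methyl group, the ether oxygen, a methylene group, and then C6. C6 is the carbonyl carbon: it bears one hydrogen and the methylene group, and it is double-bonded to O7. O7 is bonded to C6 and to B5 and carries the formal positive charge. B5 carries three hydrogens, H5 among them, as well as O7, and it holds the formal negative charge. The adduct is neutral overall, with its two formal charges on neighbouring atoms.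

H5 is the one hydrogen that travels, from B5 to C6, and the other two hydrogens stay on B5. B5-H5 breaks, H5-C6 forms, and C6-O7 drops to a single bond. B5-O7 is drawn as a single bond on both sides of the arrow. The methyl group, the ether oxygen and the methylene group are spectators, with no drawn change in any of them.

The product is an alkoxyborane with no formal charges left. Its new bond is H5-C6, and C6 is now a methylene carbon bearing the former H5 and its original hydrogen. O7 is a neutral oxygen bridging C6 and B5, and B5 is a neutral boron bearing two hydrogens and O7.

Electronic energies in the gas phase, barriers from the reactant at its lowest located minimum; both levels on geometries from B3LYP-D3(BJ)/def2-SVP. Between B3LYP-D3(BJ)/def2-SVP and ωB97M-V/def2-TZVP this step's barrier moves by -1.3 kcal/mol: from 14.4 kcal/mol to 13.1 kcal/mol. For that change the class's median is -1.7 kcal/mol over 151 steps computed alike; eight of ten lie between -2.6 kcal/mol and -0.8 kcal/mol; this step lies inside that span. In eight of ten or more of these steps the class's median, added to the barrier at B3LYP-D3(BJ)/def2-SVP, gave the barrier at ωB97M-V/def2-TZVP to within 0.9 kcal/mol: on a next step of the class computed alike allow for that much. On this step itself 14.4 kcal/mol with the median added gives 12.7 kcal/mol, 0.4 kcal/mol from the 13.1 kcal/mol at ωB97M-V/def2-TZVP: within that allowance; taken as it is, the barrier at B3LYP-D3(BJ)/def2-SVP misses that at ωB97M-V/def2-TZVP by 1.3 kcal/mol; this step is one of the 151 steps counted.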